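Bonds to account for in `CC[C+]([CH:5]=[CH2:6])/[CH:8]=[CH:7]/CC>>CCC1=[CH:8][C@@H:7](CC)[CH2:6][CH+:5]1`: C6-C7 is the new bond, C6-C5 drops to a single bond, and C8-C7 drops to a single bond. Nothing on this list breaks outright, and one bond forms.

Reactant, read along the chain: C6, C5, an unlabelled carbon, C8, C7. The formal positive charge is drawn on the unlabelled carbon, which also carries an ethyl group. C5 and C6 make up a vinyl group on that carbon, with C6 as a methylene end. C8 and C7 carry the other double bond of the chain; C8 has one hydrogen, and C7 has one hydrogen and an ethyl group.

The product is a ring of five carbons with two ethyl groups, one ring double bond and a formal positive charge. Going round it: the unlabelled carbon with its ethyl group, then C8, C7, C6, C5, and back to the unlabelled carbon. The double bond is now drawn between the unlabelled carbon and C8, and the formal charge is drawn on C5, which carries one hydrogen. C6 is a ring methylene bonded to C5 and C7. C7 is a stereocentre in the product, drawn with a defined configuration, and carries its hydrogen and its ethyl group.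

As drawn, from left to right, this step is a 4 pi electrocyclic ring closure of a pentadienyl cation.

My account of the step, atom by atom: the two ends of the chain join, C6 to C7, and the new bond C6-C7 closes the ring. The two carbons joined are bare in different ways. C6 bears two hydrogens and no carbon group beyond C5. C7 bears one hydrogen, the ethyl group and C8. Next to them, C5 and C8 each bear one hydrogen and no other group. Both of these are bonded to the unlabelled carbon, so its ethyl group sits one atom along from each of them, at the middle of the chain.

A bond's progress is the share made of its change in Wiberg bond order from end to end of the path; the energies, electronic, in the gas phase, at B3LYP-D3(BJ)/def2-SVP, count from the minimum at the reactant end of the path. 9.9 kcal/mol up to the saddle point, -10.1 kcal/mol from end to end of the path. At the saddle point C6-C7 measures 2.13 Å (bond order 0.41). At the saddle point the forming bond has come 37% of its way; its class, 180 steps computed alike, has a median of 29%, with eight of ten from 21% to 43%: this step lies inside that span. Up to a reaction energy of -21.1 kcal/mol, their median, these steps make up the more downhill half, with saddle points at a median of 25%; the other half at 38%: in this class the bonds have come less far at the saddle points of the more downhill steps; this step is of the less downhill half. Its class beside two others computed alike, in the order of their median reaction energies; each gives that median and the median of how far the bonds have come at the saddle points: 52 steps of the kind a hydroboration of an alkyne by a free monomeric borane, boron and hydrogen adding to one side over four centres: -48.6 kcal/mol, 28%; this step's own class, 180 steps: -21.1 kcal/mol, 29%; 54 steps of the kind a loss of dinitrogen from a diazirine to a carbene: +2.2 kcal/mol, 37%. Within 14 points of the median of this step's class: there lie eight of ten or more of its steps, and so much a next step of the class has to allow for; less far the more downhill that next step is. At the more reliable ωB97M-V/def2-TZVP the median reaction energy for the loss of dinitrogen from a diazirine to a carbene would be about -3 kcal/mol in place of +2.2 kcal/mol, so over half of the steps counted for it are downhill, not uphill.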